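Let's start with what sits on and next to the reacting atoms; here is the reaction as drawn: `C[CH:5]=[N+:1]=[N-:8].C/[CH:3]=[N:2]/c1ccc(F)cc1>>C[C@H:5]1[N:1]=[N:8][N:2](c2ccc(F)cc2)[C@H:3]1C`. The step drawn here, read from left to right, is a 1,3-dipolar cycloaddition of a diazo compound to an imine. What do you find on the diazo compound? Its carbon, C5, bears a methyl group and one hydrogen, and it is joined by a double bond to N1. N1 carries the formal positive charge and is bonded in turn to the terminal nitrogen N8, which carries the formal negative charge and has no other neighbour. And on the imine? C3 also bears a methyl group and one hydrogen, and N2 bears a phenyl ring with a fluorine para to the nitrogen. You see the methyl group and the ring drawn on opposite sides of C3-N2. Now, which bonds change? Two bonds form, and each links one partner to the other: C5-C3 joins the two carbons, and N8-N2 joins the terminal nitrogen to the imine nitrogen. C5-N1 drops to a single bond, and C3-N2 drops to a single bond. What about N1-N8? You find it drawn as a double bond on both sides of the arrow. What is new in the product? You get a five-membered ring of two carbons and three nitrogens, and both formal charges are gone. C5 and C3 are now stereocentres, each still with its methyl group and hydrogen, and N2 keeps its aryl ring and now has three single bonds.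

Counted from the separated molecules: electronic energies, gas phase, geometries from B3LYP-D3(BJ)/def2-SVP throughout. This step's barrier is 20.8 kcal/mol at B3LYP/def2-SVP and 12.3 kcal/mol at B3LYP-D3(BJ)/def2-SVP: it moves by -8.5 kcal/mol. Eight of ten of the 46 steps of its class computed alike show a move between -10.2 kcal/mol and -6.5 kcal/mol, with a median of -8.5 kcal/mol: this step lies inside that span. The barrier at B3LYP/def2-SVP with the class's median added came within 2.0 kcal/mol of the barrier at B3LYP-D3(BJ)/def2-SVP in eight of ten or more of these steps: allow for as much on a next step of the class. For this step too the sum came within the allowance: 12.3 kcal/mol, 0.0 kcal/mol from its barrier at B3LYP-D3(BJ)/def2-SVP; with nothing added the two barriers lie 8.5 kcal/mol apart; this step is one of the 46 steps counted.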